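`C=[C:7](N)[N:4](N)[C:5](=O)[O:6]C`

A: The reacting atoms close a ring of four: C7, N4, C5 and O6. In the reactant `C=[C:7](N)[N:4](N)[C:5](=O)[O:6]C`, N4 is bonded to both C7 and C5, and C5 carries the methoxy oxygen O6.
B: And the products?
A: `C=[C:7](N)[O:6]C` and `N[N:4]=[C:5]=O`. C7-O6 forms, N4-C7 breaks and C5-O6 breaks. N4-C5 stays and is drawn as a double bond in the second product.
B: What sits around the ring?
A: C7 is a vinylic carbon with an amino group and a terminal methylene. N4 bears an amino group of its own. C5 is the carbonyl carbon of the carbamate, and O6 holds a methyl group.
B: So the methoxy oxygen changes partner, from C5 to C7, while N4 gives up C7. How long are the three contacts at the saddle point, and which of them has changed by what share?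

The saddle point and the energies are the RGD1 data set's: electronic energies at B3LYP-D3/TZVP in the gas phase, each side as the set optimised it, each molecule on its own. The set assigned the saddle point to this reaction with a trained classifier and reports no path followed from it at a DFT level. Bond orders (Wiberg, IAO basis) and IAO charges are ours, at B3LYP-D3(BJ)/def2-SVP on the set's geometries.

A: The optimised saddle point has 1.90 Å for C7-O6 and 2.18 Å for N4-C7 and 1.47 Å for C5-O6 at the transition state.
B: What do the bond orders make of the two breaking bonds?
A: Here the bond order of N4-C7 at the transition state, 0.23, is smaller than that of C5-O6, 0.78. As shares of the whole change, N4-C7 stands at 78% of its change in bond order at the transition state, and C5-O6 stands at 26% of its change in bond order.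
B: And the new bond to oxygen, set against the bond that C7 gives up?
A: For that pair, at the transition state, N4-C7 is further along than C7-O6; in numbers, C7-O6 stands at 34% of its change in bond order at the transition state.
B: What about the bond that remains between nitrogen and the carbonyl carbon?
A: The calculation finds N4-C5 with a bond order of 1.44.
B: Where does that place the saddle point between the two sides?
A: Over the ring, the three forming and breaking bonds have made 46% of their change in bond order on average, and the saddle point is central.
B: How high is the climb?
A: The computed result is a barrier above the reactant that comes to 70.7 kcal/mol.
B: How do the two sides compare?
A: The two products stand at a reaction energy that comes to 28.6 kcal/mol.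
B: And the way back?
A: The back reaction has a reverse barrier of 42.1 kcal/mol above the separate products.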